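How high is the barrier of each of the four paths by which the dipole `[CH2-]/[N+](C)=C/C(C)=O` adds to the alkene `C/C=C/OC(F)(F)F`, and how do their transition states differ?

With labels, the dipole is `C/[N+:9]([CH2-:5])=[CH:8]\[C:1](C)=O`: N9 is its middle atom and bears a methyl group, C8 at one end bears the acetyl group, and C5 at the other end is a methylene group. The alkene is `C/[CH:6]=[CH:2]/OC(F)(F)F`: C6 bears a methyl group and C2 bears the trifluoromethoxy group. Every product is a ring of five atoms with one nitrogen. Two bonds form in each path, and C2-C6 and C8-N9 each drop to a single bond. The paths fork on which alkene carbon meets which end of the dipole. Paths 1 and 2 form C8-C6 and C5-C2, drawn for path 2 as `C/[N+:9]([CH2-:5])=[CH:8]\[C:1](C)=O.C/[CH:6]=[CH:2]/OC(F)(F)F>>C[N:9]1[CH2:5][C@@H:2](OC(F)(F)F)[C@H:6](C)[C@H:8]1[C:1](C)=O`. Paths 3 and 4 form C8-C2 and C5-C6, drawn for path 3 as `C/[N+:9]([CH2-:5])=[CH:8]\[C:1](C)=O.C/[CH:6]=[CH:2]/OC(F)(F)F>>C[N:9]1[CH2:5][C@H:6](C)[C@@H:2](OC(F)(F)F)[C@@H:8]1[C:1](C)=O`. Within each pair the two paths go by name: path 1 and path 3 are endo, path 2 and path 4 exo, with the methyl group on the alkene as reference group. The carbonyl group on C8 is s-cis in all four.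

From the structures, the forecaster reasoned that the acetyl group would soak up negative charge on C8 and leave C5 as the nucleophilic end. It reasoned that the oxygen on C2 would push electron density onto C6 and leave C2 as the electrophilic end. It thought that the trifluoromethyl group would dampen this donation without reversing it. The forecaster argued that the pairing of C5 with C2 and C8 with C6 would be the best electronic match. It expected that paths 3 and 4 would join like end to like end and have a higher barrier. The forecaster reasoned that exo would avoid a contact of the acetyl group with the alkene substituents and would lie below endo in both pairs. It expected that this gap would be smaller than the gap between the two pairs.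

Energies are given in electronic energy at ωB97M-V/def2-TZVP//B3LYP-D3(BJ)/def2-SVP in the gas phase and a barrier is counted from the separated molecules, unless something else is named. On the four barriers, the blind forecast that the barriers would rise in the order path 2, path 1, path 4 and path 3 holds as far as the calculation tells them apart: in rising order of the barrier in electronic energy above the separated molecules at ωB97M-V/def2-TZVP//B3LYP-D3(BJ)/def2-SVP in the gas phase: path 1, 4.5 kcal/mol, and path 2, 4.7 kcal/mol, and path 4, 5.0 kcal/mol, about the same; path 3, 6.3 kcal/mol.

Paths 1 and 2 share their two new bonds, and the barrier in electronic energy above the separated molecules at ωB97M-V/def2-TZVP//B3LYP-D3(BJ)/def2-SVP in the gas phase of path 1 and that of path 2 lie 0.2 kcal/mol apart, which counts as about the same. Path 1 and path 2 lie too close to name a winner. For path 1 and path 4, the barrier in electronic energy above the separated molecules at ωB97M-V/def2-TZVP//B3LYP-D3(BJ)/def2-SVP in the gas phase of path 4 and that of path 1 lie 0.5 kcal/mol apart, which counts as about the same. Turning to path 3, the barrier in electronic energy above the separated molecules at ωB97M-V/def2-TZVP//B3LYP-D3(BJ)/def2-SVP in the gas phase of path 1 lies 1.8 kcal/mol below that of path 3.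

Now the saddle points themselves. By bond order is meant the Wiberg bond order in the IAO basis, by charge the IAO charge, at B3LYP-D3(BJ)/def2-SVP. The transition state is early in all four paths. In the pair that joins C5 to C2, C5-C2 at the transition state of path 1, 2.23 Å, is shorter than C8-C6, 2.44 Å, and C5-C2 at the transition state of path 2, 2.22 Å, is shorter than C8-C6, 2.51 Å. In the pair that joins C5 to C6, C8-C2 at the transition state of path 3, 2.45 Å, is longer than C5-C6, 2.23 Å, and C8-C2 at the transition state of path 4, 2.43 Å, is longer than C5-C6, 2.24 Å.

On the two alkene carbons, path 1 carries -0.14 e on C6 at the transition state of path 1 and -0.01 e on C2. Path 2 carries -0.16 e on C6 at the transition state of path 2 and 0.00 e on C2. Path 3 carries -0.19 e on C6 at the transition state of path 3 and 0.00 e on C2. Path 4 carries -0.17 e on C6 at the transition state of path 4 and 0.01 e on C2.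

Across the four products, in rising order of the reaction energy in electronic energy between the separate, relaxed molecules of the two sides at ωB97M-V/def2-TZVP//B3LYP-D3(BJ)/def2-SVP in the gas phase: path 2, -62.8 kcal/mol; path 4, -61.4 kcal/mol, and path 1, -61.2 kcal/mol, and path 3, -60.5 kcal/mol, about the same.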